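We begin at the reactant end of the path, where every bond is still as drawn in the reactants. On the left of the board stands the nitrone `C=[N+]([O-])CC`, and beside it the ring compound `O=[N+]([O-])C1=CCCC1`. With labels on the reacting atoms, the whole step is `CC[N+:7](=[CH2:6])[O-:8].O=[N+]([O-])[C:3]1=[CH:4]CCC1>>CC[N:7]1[CH2:6][C@H:4]2CCC[C@@:3]2([N+](=O)[O-])[O:8]1`. As drawn, from left to right, this step is a 1,3-dipolar cycloaddition of a nitrone to an alkene. The group on the reacting carbon of the ring sits under the dipole's middle atom, and the ring that holds the reacting double bond points away from that atom.

Now we read the structures atom by atom. In the nitrone, N7 carries the positive formal charge and an ethyl group. It is double-bonded to the methylene carbon C6 and single-bonded to O8, which carries the negative formal charge. C6, N7 and O8 are the three atoms of the dipole. In the other partner, a five-membered ring holds the double bond C4-C3; C3 bears the nitro group and C4 bears one hydrogen.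

Two bonds form, C6-C4 and O8-C3. C6-N7 drops to a single bond, and C4-C3 drops to a single bond as well. The drawn product is two five-membered rings fused along C4-C3, and in one of them N7 and O8 are bonded to each other. There, C3 holds O8, the nitro group and two ring carbons, while C4 holds C6, one hydrogen and two ring carbons.

The drawing leaves open how high the path climbs and how the two new bonds share it out. For the numbers that follow, the level is B3LYP-D3(BJ)/def2-SVP in the gas phase, the energies are given in electronic energy and a barrier is counted from the complex of the two partners, unless something else is named. For the bonds, bond orders are Wiberg bond orders in the IAO basis.

We keep our eyes on the atom pairs C6-C4 and O8-C3. The point at 25% of the stretch of the path in which the bonds change has an electronic energy at B3LYP-D3(BJ)/def2-SVP in the gas phase of 8.5 kcal/mol above the complex of the two partners, with 2.29 Å for C6-C4 (bond order 0.24), 2.33 Å for O8-C3 (0.14).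

Where does the transition state lie? 40% of the stretch of the path in which the bonds change lies before the transition state. The calculation gives a barrier that comes to 10.7 kcal/mol above the complex of the two partners, in electronic energy at B3LYP-D3(BJ)/def2-SVP in the gas phase. Beside it stands a barrier that comes to 14.7 kcal/mol above the complex of the two partners, in electronic energy at ωB97M-V/def2-TZVP//B3LYP-D3(BJ)/def2-SVP in the gas phase.

How far have the two new bonds come at that saddle point? Early or late is judged here by the bond orders: on average the two forming bonds have come 36% of their way at the transition state (early under 40%, late over 60%), which makes it early; the place on the way, in per cent of the stretch, is a second measure.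

Which of the two has come further? C6-C4 is further along than O8-C3 at the transition state.

Do C6-C4 and O8-C3 change together or one after the other? Along the path O8-C3 lags behind C6-C4. In numbers, C6-C4 is half changed at 42% of the stretch of the path in which the bonds change, and O8-C3 is half changed at 67% of that stretch. The path has a single stage.

Now we turn back to the atom pairs C6-C4 and O8-C3. The point at 73% of the stretch of the path in which the bonds change has an electronic energy at B3LYP-D3(BJ)/def2-SVP in the gas phase of 1.3 kcal/mol below the complex of the two partners, with 1.62 Å for C6-C4 (bond order 0.89), 1.89 Å for O8-C3 (0.58).

From the point at 73% of that stretch the energy has 24.6 kcal/mol yet to fall to the minimum at the product end of the path. For the step as a whole, the calculation finds a reaction energy that comes to -25.9 kcal/mol between the minima at the two ends of the path, in electronic energy at B3LYP-D3(BJ)/def2-SVP in the gas phase.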